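Which bonds have to be made and which have to be broken, by atom label? You read them off this step as drawn: `[O:7]=[CH:4][OH:8].N=[C:6](N)[NH2:3]>>[H]/N=[C:6](/N)[O:7][CH:4]([OH:8])[NH2:3]`. By its class are meant the steps of two public data sets, computed anew, that share its pattern of bonds formed, broken and changed in order between the same elements.

What do you have on the left? One molecule is formic acid, `[O:7]=[CH:4][OH:8]`: C4 carries a hydrogen, a double bond to O7 and a single bond to the hydroxyl oxygen O8. The other is guanidine, `N=[C:6](N)[NH2:3]`: C6 carries three nitrogens, with a double bond to an unlabelled imino nitrogen, a single bond to an unlabelled amino nitrogen and a single bond to the amino nitrogen N3. All of these species are neutral as drawn.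

What has to be made? Two new bonds: N3-C4 forms, and C6-O7 forms. What has to be broken? One bond: C6-N3 breaks. C4-O7 drops to a single bond.

Now look at the product, `[H]/N=[C:6](/N)[O:7][CH:4]([NH2:3])[OH:8]`. O7 is a bridge between C4 and C6. C4 now carries four single bonds, to its hydrogen, to O7, to the hydroxyl oxygen O8 and to N3. N3 still has its two hydrogens, and its one bond to carbon is now the bond to C4. C6 has its imino nitrogen and its unlabelled amino nitrogen, with O7 as its third neighbour.

And the reacting atoms at the saddle point? Four of the five labelled atoms form a ring there, and a bond that changes only in its computed order, not in the drawing, lies outside that ring.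

On geometries from B3LYP-D3(BJ)/def2-SVP throughout: electronic energies in the gas phase, with barriers from the separated molecules. The barrier of this step: 50.4 kcal/mol at M06-2X/def2-TZVP; 50.0 kcal/mol at ωB97M-V/def2-TZVP; the move, -0.4 kcal/mol. Its class, 121 steps computed alike, has a median of -1.0 kcal/mol for that change, with eight of ten from -2.4 kcal/mol to -0.1 kcal/mol: this step lies inside that span. A next step of this class computed alike: its barrier at M06-2X/def2-TZVP plus the class's median, give or take 1.4 kcal/mol, is what to expect at ωB97M-V/def2-TZVP: it held in eight of ten or more of these steps. This step's own sum, 49.4 kcal/mol, misses its barrier at ωB97M-V/def2-TZVP by 0.6 kcal/mol: within the allowance; with nothing added the two barriers lie 0.4 kcal/mol apart; this step is itself among the 121 steps counted.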